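Let us put the chloro case on the board, `Cl[C:8]#[N+:2][O-:7].COc1ccc(C[C:5]#[CH:9])cc1>>COc1ccc(C[c:5]2[c:8](Cl)[n:2][o:7][cH:9]2)cc1`, and start with the bonds. Two have to be made, C8-C5 and O7-C9. Outright breaking there is none: N2-O7, C8-N2 and C5-C9 are connections on both sides of the arrow. On the left, C8-N2 is drawn as a triple bond, with a positive charge on N2 and a negative charge on O7, and C5-C9 is drawn as a triple bond too. On the right all three stand inside a ring of five atoms. We can read around that ring: C8 is joined to C5, C5 to C9, C9 to O7, O7 to N2, and N2 back to C8. In every member these same five reacting atoms form the ring at the transition state.

Now, what differs from member to member? The alkyne partner stays the same in all of them: `[CH:9]#[C:5]Cc1ccc(OC)cc1`, with a hydrogen on C9 and, on C5, a methylene that leads to a six-membered carbon ring carrying a methoxy group para to it. The variation lies on the other partner, at C8. The chloro member starts from `[O-:7][N+:2]#[C:8]Cl`, the hydrogen member from `[CH:8]#[N+:2][O-:7]`, the trifluoromethyl member from `[O-:7][N+:2]#[C:8]C(F)(F)F`, the bromo member from `[O-:7][N+:2]#[C:8]Br` and the methyl member from `C[C:8]#[N+:2][O-:7]`. C8 is itself one of the atoms that takes up a new bond, and the varied group stands directly on it. In the product the group stays on C8, with C5 and its methylene as the neighbour, as in `COc1ccc(Cc2conc2Cl)cc1`.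

We can sort the five by the atom bound to C8. The chloro and bromo members place a halogen there. The methyl and trifluoromethyl members place a carbon there, and those two groups differ by three fluorines in place of three hydrogens. The hydrogen member places a lone hydrogen there. Ring size and reacting atoms stay the same across all these groupings.

Three questions go on the board. How high is the barrier for each member? What do the transition states look like from member to member? And which other quantity changes along with the barrier?

We need a convention for the energies. Energies are given in electronic energy at ωB97M-V/def2-TZVP//B3LYP-D3(BJ)/def2-SVP in the gas phase, unless something else is named, and a barrier is counted from the separated molecules. How high, then, is the climb for each of the five? In the calculation, in rising order of the barrier in electronic energy above the separated molecules at ωB97M-V/def2-TZVP//B3LYP-D3(BJ)/def2-SVP in the gas phase: the chloro member, 10.1 kcal/mol; the bromo member, 11.3 kcal/mol, and the trifluoromethyl member, 12.2 kcal/mol, about the same; the methyl member, 14.6 kcal/mol, and the hydrogen member, 15.5 kcal/mol, about the same. Beside that order we write a range of 5.4 kcal/mol between the lowest and the highest value of the barrier in electronic energy above the separated molecules at ωB97M-V/def2-TZVP//B3LYP-D3(BJ)/def2-SVP in the gas phase in the series.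

Now we look inside the saddle points, and we fix our terms for doing that. The bond orders are of Wiberg's kind, in the IAO basis and the charges are IAO charges, at B3LYP-D3(BJ)/def2-SVP. Where on the path does the saddle point lie? The transition state is early in all five members.

Two new bonds are in the making in that ring, and we can ask how far each has come. The halogens go on the left of the board. C8-C5 has made 19% of its change in bond order at the transition state of the chloro member, and O7-C9 has made 16% of its change in bond order. C8-C5 and O7-C9 are about equally far along at the transition state of the chloro member. Next to it we write the bromo member. C8-C5 has made 19% of its change in bond order at the transition state of the bromo member, and O7-C9 has made 17% of its change in bond order. C8-C5 and O7-C9 are about equally far along at the transition state of the bromo member.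

The two carbon groups go in the middle of the board. C8-C5 has made 22% of its change in bond order at the transition state of the trifluoromethyl member, and O7-C9 has made 18% of its change in bond order. C8-C5 and O7-C9 are about equally far along at the transition state of the trifluoromethyl member. Then the methyl member: C8-C5 has made 22% of its change in bond order at the transition state of the methyl member, and O7-C9 has made 20% of its change in bond order. At the transition state of the methyl member, C8-C5 and O7-C9 are about equally far along. The hydrogen member goes on the right, and here we write both numbers down and leave them as they stand. C8-C5 has made 23% of its change in bond order at the transition state of the hydrogen member, and O7-C9 has made 18% of its change in bond order.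

From bond orders we pass to a distance. O7 and C9 are the pair that ends up bonded at the far side of the ring from C8, and we can ask how long that contact is in each member. The optimised structures have O7-C9 measuring 2.37 Å, O7-C9 measuring 2.26 Å at the transition state of the methyl member and O7-C9 measuring 2.33 Å at the transition state of the bromo member. Beside these we put O7-C9 measuring 2.32 Å at the transition state of the trifluoromethyl member and O7-C9 measuring 2.36 Å at the transition state of the chloro member. Does the O7-C9 distance go along with the barrier here?

Among the five members, in four of the six pairs that differ in both, the lower barrier in electronic energy above the separated molecules at ωB97M-V/def2-TZVP//B3LYP-D3(BJ)/def2-SVP in the gas phase goes with the longer O7-C9 distance at the transition state, in the other two with the shorter: the two do not go one way together; in two further pairs the barrier differs though that distance does not.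

Now the charge on C8, the atom that carries the varied group. On the left of the arrow C8 is the carbon end of the triple bond to N2, and on the right it is a ring atom joined to C5. From the same calculations, in rising order of the charge on C8 at the transition state: the hydrogen member, -0.14 e, and the bromo member, -0.13 e, about the same; the chloro member, -0.07 e, and the trifluoromethyl member, -0.06 e, about the same; the methyl member, 0.03 e. Does that charge go along with the barrier here?

Among the five members, in three of the six pairs that differ in both, the lower barrier in electronic energy above the separated molecules at ωB97M-V/def2-TZVP//B3LYP-D3(BJ)/def2-SVP in the gas phase goes with the more negative charge on C8 at the transition state, in the other three with the more positive: the two do not go one way together; in two further pairs the barrier differs though that charge does not.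

Last on the board come the reaction energies. Each member ends in a ring of five atoms with its group on C8 and the methylene on C5, and the two sides of the arrow are what we compare. Computed for the five reactions, in rising order of the reaction energy in electronic energy between the separate, relaxed molecules of the two sides at ωB97M-V/def2-TZVP//B3LYP-D3(BJ)/def2-SVP in the gas phase: the chloro member, -94.9 kcal/mol; the bromo member, -92.1 kcal/mol; the trifluoromethyl member, -90.8 kcal/mol; the methyl member, -83.6 kcal/mol, and the hydrogen member, -83.5 kcal/mol, about the same. Does the reaction energy go along with the barrier here?

Among the five members, in every pair that differs in both, the lower barrier in electronic energy above the separated molecules at ωB97M-V/def2-TZVP//B3LYP-D3(BJ)/def2-SVP in the gas phase goes with the lower reaction energy between the separate, relaxed molecules of the two sides.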